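`[CH2:1]=[N+:7]=[N-:9].O=C1C=CC(=O)N1C[CH:2]=[CH2:8]`

Let us draw the ring of atoms in which the bonds change, and go round it slowly. It has five members: C1, N7 and N9 come from one molecule, C2 and C8 from the other. The three-atom piece is `[CH2:1]=[N+:7]=[N-:9]`, a methylene end on C1, then N7 with a formal positive charge, then the terminal N9 with a formal negative charge. The two-atom piece is the terminal alkene of `O=C1C=CC(=O)N1C[CH:2]=[CH2:8]`, where C2 is the inner carbon, joined through a methylene group to the imide nitrogen, and C8 is the outer methylene end.

We note in passing that this second molecule has another carbon-carbon double bond, the one inside the imide ring between the two carbonyl groups. In the step we are drawing it stays as it is; only the allyl double bond is part of our ring.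

Now the product, `O=C1C=CC(=O)N1C[C@H:2]1[CH2:1][N:7]=[N:9][CH2:8]1`. C1-C2 forms, and N9-C8 forms, so a five-membered ring closes with C2 as its substituted carbon. C2-C8 drops to a single bond. C1-N7 drops to a single bond as well. Between N7 and N9 the product is drawn with a double bond, and the formal charges are gone.

That is all the drawing tells us. What stays open we write on the side of the board. How high is the climb? Where along the way does the transition state lie? How far apart are the two pairs of atoms at the reactant end of the stretch, and how do the two new bonds stand at the product end? Does anything sit between the two ends, or is it one pass?

Two conventions, so that we all read the numbers alike. For the energies, barriers are counted from the complex of the two partners; unless something else is named they are given in electronic energy, in the gas phase, at B3LYP-D3(BJ)/def2-SVP. For the bonds, the bond orders are of Wiberg's kind, in the IAO basis.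

We start at the reactant end and look at the two gaps that have to close, the one between C1 and C2 and the one between N9 and C8. In the calculation, 2% into the stretch of the path in which the bonds change, the electronic energy at B3LYP-D3(BJ)/def2-SVP in the gas phase stands at 6.9 kcal/mol above the complex of the two partners; C1-C2 is 2.68 Å long (bond order 0.07), N9-C8 is 2.62 Å long (0.06).

Next we look for the top. On its place, the transition state lies at 40% of the stretch of the path in which the bonds change. At that point, 40% into the stretch of the path in which the bonds change, the electronic energy at B3LYP-D3(BJ)/def2-SVP in the gas phase stands at 16.8 kcal/mol above the complex of the two partners; C1-C2 is 2.21 Å long (bond order 0.37), N9-C8 is 2.28 Å long (0.32). By the same measure, judged by how far the bond changes have come, the transition state is early. For the height, the computed path has a barrier of 16.8 kcal/mol in electronic energy above the complex of the two partners at B3LYP-D3(BJ)/def2-SVP in the gas phase. A single-point energy on the same geometries yields a barrier of 19.7 kcal/mol in electronic energy above the complex of the two partners at ωB97M-V/def2-TZVP//B3LYP-D3(BJ)/def2-SVP in the gas phase.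

Then the question of what lies between the ends: the path has a single stage. For each of the two new bonds we can mark the midpoint of its change. On the carbon side, C1-C2 is half changed at 48% of the stretch of the path in which the bonds change. On the nitrogen side, N9-C8 is half changed at 53% of that stretch.

What is left is the product end. There we look again at the same two contacts, now as ring bonds, and at where the energy stands relative to our zero. Close to the end, 96% into the stretch of the path in which the bonds change, the electronic energy at B3LYP-D3(BJ)/def2-SVP in the gas phase stands at 20.4 kcal/mol below the complex of the two partners; C1-C2 is 1.59 Å long (bond order 0.96), N9-C8 is 1.70 Å long (0.89).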